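`[F:8][C:2][F:5].CC(C)(CC#N)[C:7]#[CH:9]>>CC(C)(CC#N)[C:7]1=[CH:9][C:2]1([F:8])[F:5]`

`[F:8][C:2][F:5].CC(C)(c1ccccc1)[C:7]#[CH:9]>>CC(C)(c1ccccc1)[C:7]1=[CH:9][C:2]1([F:8])[F:5]`

One class holds both reactions shown: taken from left to right as drawn, either one is an addition of a singlet carbene to an alkyne (a cyclopropene forms).

One swap separates the two: the cyanomethyl member has a cyanomethyl group where the phenyl member has a phenyl group. Left-hand side, for both members: the carbene, which is C2 with its two fluorines F5 and F8, plus a terminal alkyne with its triple bond between C7 and C9. C9 carries the hydrogen. C7 carries a quaternary carbon, and that carbon holds two methyl groups and the swapped group. Right-hand side: one molecule, with a three-membered ring of C2, C7 and C9 and both fluorines on C2. New on the right are C2-C9 and C2-C7, so the carbene carbon is bonded to both alkyne carbons. C9-C7 goes from a triple to a double bond. As drawn, no bond is gone outright. The swapped group sits on the quaternary carbon on both sides, next to C7, so one atom stands between the group and C7, and the group is bonded to none of the three ring atoms. In the cyanomethyl member it is attached through its methylene carbon, in the phenyl member through a ring carbon.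

One definition serves both members: right-hand side less left-hand side, taken between the separate, relaxed molecules of the two sides; reactants and products keep the structures optimised at B3LYP-D3(BJ)/def2-SVP, at whichever level their energy is computed; a difference of 1.0 kcal/mol or less is too close to call; above that, the lower reaction energy is the more negative or less positive one; only the level changes; the reaction energies stay electronic and in the gas phase.

At B3LYP-D3(BJ)/def2-SVP the reaction energy of the cyanomethyl member is -57.1 kcal/mol and that of the phenyl member -58.6 kcal/mol: a difference of 1.5 kcal/mol, and the phenyl member lies lower.

The cyanomethyl member's reaction energy at B3LYP-D3(BJ)/def2-TZVP amounts to -49.5 kcal/mol, the phenyl member's to -50.0 kcal/mol; with a difference of 0.5 kcal/mol no lower member is named.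

The difference, the phenyl member's reaction energy less the cyanomethyl member's, is what a formal exchange would cost or give: the phenyl member's reaction forwards together with the cyanomethyl member's backwards.

From B3LYP-D3(BJ)/def2-SVP to B3LYP-D3(BJ)/def2-TZVP, +7.6 kcal/mol is the shift of the cyanomethyl member's reaction energy and +8.6 kcal/mol that of the phenyl member's; the difference was -1.5 kcal/mol and becomes -0.5 kcal/mol: a change of 1.0 kcal/mol.

From 147 reactions of this class 249 pairs were formed and counted: signs aside, the median is 8.6 kcal/mol for a reaction energy's shift and 0.4 kcal/mol for a difference's change, and 1.0 kcal/mol bounds the change in eight pairs out of ten; 101 pairs can be ranked at B3LYP-D3(BJ)/def2-SVP, and at B3LYP-D3(BJ)/def2-TZVP the ranking is unchanged in 60, reversed in none and lost, as too close, in 41; this pair was itself counted for the class.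

For a pair of the class that was not counted, take the difference as it stands at B3LYP-D3(BJ)/def2-SVP and use that value at B3LYP-D3(BJ)/def2-TZVP: eight pairs out of ten stay within 1.0 kcal/mol; of the 101 ranked pairs the ranking survives in 60; one reaction energy alone shifts by 8.6 kcal/mol in the median, at least double the 0.4 kcal/mol of a difference; what is measured is the change of level, not the error of either level.

Held against that rule, this pair's difference changes by 1.0 kcal/mol, within the rule's 1.0 kcal/mol; and a ranking is possible at B3LYP-D3(BJ)/def2-SVP (the phenyl member lower) but not at B3LYP-D3(BJ)/def2-TZVP.

How often such an estimate holds was counted on some computed cases of the class; for further cases it may hold less often.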